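Groups at the reacting atoms, read straight off `COC(=O)[N-:1][N+:4](C)=[CH2:2].Br[C:3]#[CH:8]>>COC(=O)[N:1]1[N:4](C)[CH2:2][CH:8]=[C:3]1Br`: N1 carries a methoxycarbonyl group, N4 a methyl group, C2 two hydrogens, C3 a bromine and C8 a hydrogen. The step drawn here, read from left to right, is a 1,3-dipolar cycloaddition of an azomethine imine to an alkyne.

The azomethine imine `[CH2:2]=[N+:4](C)[N-:1]C(=O)OC` is an open chain with no ring anywhere. Its reacting part is the three-atom run N1, N4, C2. As drawn, N1 has the formal negative charge and N4 the formal positive charge, so the molecule is neutral overall. N4 has three neighbours: N1, the methyl carbon and C2, with a double bond to C2. That makes C2 a methylene end. N1 has two neighbours, N4 and the carbonyl carbon of the methoxycarbonyl group.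

The alkyne `[CH:8]#[C:3]Br` is two carbons, C3 and C8, joined by a triple bond, with bromine on C3 and hydrogen on C8.

Two bonds form, and each joins one end of the run to one alkyne carbon. C2-C8 is the new carbon-carbon bond, between the methylene end and the hydrogen-bearing alkyne carbon. N1-C3 is the new carbon-nitrogen bond, and it goes to the bromine-bearing alkyne carbon. C2-N4 drops to a single bond. C8-C3 is drawn triple in the alkyne and double in the product. Nothing leaves. The product `COC(=O)[N:1]1[C:3](Br)=[CH:8][CH2:2][N:4]1C` has a new five-membered ring of N1, N4, C2, C8 and C3, and no formal charges. C3 now bears bromine, N1 and a double bond to C8, and C2 is a ring methylene between N4 and C8.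

Counted from the separated molecules: electronic energies, gas phase, geometries from B3LYP-D3(BJ)/def2-SVP throughout. Between M06-2X/def2-TZVP and ωB97M-V/def2-TZVP this step's barrier moves by -1.1 kcal/mol: from 10.6 kcal/mol to 9.5 kcal/mol. The 53 steps of its class computed alike show -0.8 kcal/mol in the median for that change, eight of ten between -1.3 kcal/mol and -0.4 kcal/mol: this step lies inside that span. In eight of ten or more of these steps the class's median, added to the barrier at M06-2X/def2-TZVP, gave the barrier at ωB97M-V/def2-TZVP to within 0.5 kcal/mol: on a next step of the class computed alike allow for that much. Tried on this step: 9.8 kcal/mol expected, 9.5 kcal/mol found at ωB97M-V/def2-TZVP: off by 0.3 kcal/mol, inside the allowance.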